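Take the step as drawn for the pentafluorophenyl member, `C[C:2]#[N+:3][C-:9](c1c(F)c(F)c(F)c(F)c1F)[CH:1]=[C:8](C)[CH3:7]>>C/[CH:2]=[N:3]/[C:9](c1c(F)c(F)c(F)c(F)c1F)=[CH:1]\[C:8](C)=[CH2:7]`: H7-C7 has to break and H7-C2 has to form. What does that ask of the hydrogen? Follow the chain of heavy atoms with your finger: C7, C8, C1, C9, N3, C2. H7 starts on C7, one of the two methyl carbons on C8, and it ends on C2, the carbon at the other end of that chain, which also bears a methyl group. One hydrogen travels from end to end, and the bonds along the chain have to rearrange around that move.

Now read the two ends of the step. Here is the reactant with its labels, `C[C:2]#[N+:3][C-:9](c1c(F)c(F)c(F)c(F)c1F)[CH:1]=[C:8](C)[CH3:7]`. A carbon-nitrogen triple bond stands in the chain, N3 carries a formal positive charge, C9 carries a formal negative charge, and C1 and C8 share a double bond. Here is the product, `C/[CH:2]=[N:3]/[C:9](c1c(F)c(F)c(F)c(F)c1F)=[CH:1]\[C:8](C)=[CH2:7]`. You find no formal charges in it. The carbon-nitrogen bond is now drawn double, C1-C9 rises to a double bond, C8-C1 drops to a single bond, and C7-C8 rises to a double bond. Write the two structures side by side and you can check each of those changes for yourself.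

What differs from member to member? The group on C9, and nothing else. That group is a phenyl ring in all five members, bonded to C9 through one ring carbon. Where does it sit relative to the reacting atoms? C9 stands inside the chain, with N3 and then C2 on one side and C1, C8 and C7 on the other. The ring is bonded to neither of the two carbons that exchange H7.

How do the members group? Three carry a single substituent at the para position, the ring position opposite the point of attachment to C9: `CC#[N+][C-](C=C(C)C)c1ccc(C#N)cc1` has a cyano group there, `CC#[N+][C-](C=C(C)C)c1ccc(Br)cc1` has bromine and `CC#[N+][C-](C=C(C)C)c1ccc(Cl)cc1` has chlorine. The 3,5-difluorophenyl member, `CC#[N+][C-](C=C(C)C)c1cc(F)cc(F)c1`, has fluorine at the two meta positions, and hydrogen at the two ortho positions, the ones right beside the point of attachment. In the pentafluorophenyl member all five free ring positions bear fluorine, and of the five members it alone has a substituent at an ortho position.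

That leaves three questions open. How high is the barrier in each member? What else changes from member to member? And at the saddle point, how far has the hydrogen come on its way from C7 to C2?

You need one convention before any energy: unless something else is named, barriers are counted from the reactant at its lowest located minimum and given in electronic energy, in the gas phase, at ωB97M-V/def2-TZVP//B3LYP-D3(BJ)/def2-SVP. How high is the barrier, then, for each group on C9? In rising order of the barrier in electronic energy above the reactant at its lowest located minimum at ωB97M-V/def2-TZVP//B3LYP-D3(BJ)/def2-SVP in the gas phase: the 4-bromophenyl member, 14.2 kcal/mol, and the 4-chlorophenyl member, 14.2 kcal/mol, and the 4-cyanophenyl member, 14.3 kcal/mol, and the 3,5-difluorophenyl member, 14.4 kcal/mol, and the pentafluorophenyl member, 15.2 kcal/mol, about the same. Across the series the calculation gives a range of 1.0 kcal/mol between the lowest and the highest value of the barrier in electronic energy above the reactant at its lowest located minimum at ωB97M-V/def2-TZVP//B3LYP-D3(BJ)/def2-SVP in the gas phase in the series.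

What else changes from one member to the next? Take one quantity at a time, and begin with the energy between reactant and product. Keep the order of the barriers in view as you read the next one. In rising order of the reaction energy in electronic energy between the reactant and the product, each at its lowest located minimum at ωB97M-V/def2-TZVP//B3LYP-D3(BJ)/def2-SVP in the gas phase: the pentafluorophenyl member, -24.5 kcal/mol; the 4-bromophenyl member, -23.0 kcal/mol, and the 4-chlorophenyl member, -23.0 kcal/mol, and the 3,5-difluorophenyl member, -22.5 kcal/mol, and the 4-cyanophenyl member, -22.4 kcal/mol, about the same.

Now go to the saddle point itself. For the bonds and the charges you need one definition: the bond orders are of Wiberg's kind, in the IAO basis and the charges are IAO charges, at B3LYP-D3(BJ)/def2-SVP. Where on the path does the saddle point lie? The transition state is central in all five members. How far has each of the two bonds come? Begin with the member that has fluorine on every free ring position. H7-C7 has made 45% of its change in bond order at the transition state of the pentafluorophenyl member, and H7-C2 has made 44% of its change in bond order. Does one bond run ahead of the other there? H7-C7 and H7-C2 are about equally far along at the transition state of the pentafluorophenyl member. And with a cyano group on the ring? H7-C7 has made 44% of its change in bond order at the transition state of the 4-cyanophenyl member, and H7-C2 has made 43% of its change in bond order. Ask the same of the remaining members. At the transition state of the 3,5-difluorophenyl member, H7-C7 and H7-C2 are about equally far along; at the transition state of the 4-chlorophenyl member, H7-C7 and H7-C2 are about equally far along; H7-C7 and H7-C2 are about equally far along at the transition state of the 4-bromophenyl member.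

What about the length of the bond that breaks? The optimised structures show H7-C7 measuring 1.32 Å at the transition state of the pentafluorophenyl member and H7-C7 measuring 1.31 Å at the transition state of the 4-cyanophenyl member. Next to them stand H7-C7 measuring 1.31 Å at the transition state of the 3,5-difluorophenyl member, H7-C7 measuring 1.31 Å at the transition state of the 4-chlorophenyl member and H7-C7 measuring 1.31 Å at the transition state of the 4-bromophenyl member.

Last come the charges, where you set one member beside another. What does the travelling hydrogen carry at the saddle point? You can read 0.12 e on H7 at the transition state of the pentafluorophenyl member against 0.13 e on H7 at the transition state of the 4-cyanophenyl member. And the two carbons between which it moves? Look at -0.36 e on C7 at the transition state of the pentafluorophenyl member and 0.05 e on C2. Turn to the 4-chlorophenyl member and you find -0.37 e on C7 at the transition state of the 4-chlorophenyl member with 0.04 e on C2.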